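`CC(C)(C)O[C@:4](Oc1ccccc1)([N@H+:10]1CC[C@H]2CN(C(=O)c3cccc(Br)c3)CC[C@H]21)[O-:2].c1[nH:1][c:11](=[O:6])ccc1`

Student: What exactly does the pyridone do to this tetrahedral adduct, and what does that cost?

Tutor: At the transition state, which hydrogen sits closer to its new oxygen, H1 or H10? To answer that, begin with the reaction as drawn: `CC(C)(C)O[C@:4](Oc1ccccc1)([N@H+:10]1CC[C@H]2CN(C(=O)c3cccc(Br)c3)CC[C@H]21)[O-:2].c1[nH:1][c:11](=[O:6])ccc1>>O=C(c1cc(ccc1)Br)N1CC[C@@H]2[C@H](C1)CC[N:10]2[C@@:4](OC(C)(C)C)([OH:2])Oc1ccccc1.c1ccc[n:1][c:11]1[OH:6]`

What happens here is a proton relay by way of 2-pyridone that turns a zwitterionic tetrahedral adduct into the neutral one.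

Look at the substrate first. C4 carries a tert-butoxy group, a phenoxy group, O2 with a formal negative charge, and N10 with a formal positive charge and the hydrogen H10. The bicyclic amine fuses a five-membered ring to a six-membered ring, and the nitrogen of the six-membered ring bears a bromobenzoyl group. In the pyridone, N1 carries H1, and O6 is the carbonyl oxygen on C11. In the products, the former H1 sits on O2, the former H10 sits on O6, and both formal charges are gone. Two bonds form, O2-H1 and H10-O6, and two break, N10-H10 and N1-H1.

That leaves open questions. Does each hydrogen sit nearer its nitrogen or its oxygen at the saddle point? Do the two hydrogens look alike there?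

Take the two bonds that break: the optimised structure shows an N10-H10 separation of 1.05 Å at the reactant end and an N1-H1 distance of 1.05 Å at the start of the path. For the two new bonds, the computation yields O2-H1 of length 1.00 Å at the product end of the path and an H10-O6 distance of 1.00 Å at the path's product end.

Now the saddle point. Which nitrogen holds its hydrogen closer? N1-H1 at the transition state, 1.38 Å, is longer than N10-H10, 1.12 Å. And which oxygen? H10-O6 at the saddle point, 1.44 Å, is longer than O2-H1, 1.13 Å.

Bond orders are the second gauge, and bond orders are Wiberg values, from GFN2-xTB. The two new bonds appear as O2-H1 with a bond order of 0.54 in the transition structure and H10-O6 with a bond order of 0.23. The two bonds that break appear as N10-H10 with a bond order of 0.66 and N1-H1 with a bond order of 0.33. Each oxygen that receives a hydrogen also has a bond to carbon, and the same structure has C4-O2 with a bond order of 1.12 and O6-C11 with a bond order of 1.36.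

What remains is the cost, and where the step finishes. For the energies, the scale is gas-phase electronic energy, from the path's first minimum, except where stated; in that minimum the molecules lie together as one complex. The source of the coordinates and energies is OrbMol v2, a neural network potential. The relay has a barrier of 6.2 kcal/mol. Its two sides are compared by a reaction energy of 0.3 kcal/mol, from the first minimum to the last, where the products remain together as one complex. A single initial conformer lies behind the barrier. The potential approximates ωB97M-V/def2-TZVPD. The energy of the saddle point was lowered by three tenths of a kcal/mol, to match DFT on steps of this kind.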